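A: Here is the step as drawn: `N(CCNC(=O)Cc1c(sc(n1)-c1ncc(C#N)c(C)[c:1]1[O-:4])C)(CC)CC.c1c([CH2:3][Br:7])ccc(F)c1>>n1c([c:1](c(c(C#N)c1)C)[O:4][CH2:3]c1ccc(cc1)F)-c1sc(C)c(n1)CC(=O)NCCN(CC)CC.[Br-:7]`. The forecaster pictured O4 attacking C3 from the side opposite Br7, with the three atoms close to collinear.

B: As drawn, the step is an SN2 attack on an alkyl halide by an aryloxide. What did it make of the oxygen?

A: The forecaster judged O4 to be a weak nucleophile. It reasoned that the charge spread into the pyridine ring with its cyano group and into the thiazole. It concluded that O4 would be less eager to donate and that the barrier would be raised.

B: What would pull the other way?

A: The forecaster argued that the benzylic position would stabilise the transition state through conjugation with the ring. It assumed that bromide would be a good leaving group. The forecaster judged that the two sets of effects would balance in a single estimate of the barrier.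

B: And the shape of the transition state?

A: The forecaster reasoned that a weak nucleophile should make the transition state somewhat late for the departure of bromide. It expected a stretched C3-Br7 bond and a long O4-C3 contact.

B: Now the calculation. What stands behind its numbers?

A: The origin of energies and coordinates is OrbMol v2, a neural network potential. Energies are gas-phase electronic energy, counted from the partners' complex, except where stated.

B: How high is the step?

A: The calculation arrives at a barrier of 19.3 kcal/mol. The blind guess of 13.0 kcal/mol for the barrier lies 6.3 kcal/mol under the calculated value. The path was followed from a single initial conformer.

B: How far have the bonds changed?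

A: GFN2-xTB supplied charges and Wiberg bond orders. The computed structure carries a bond order of 0.31 for O4-C3 in the transition structure, a bond order of 0.44 for C3-Br7 and a bond order of 1.32 for C1-O4.

B: Does charge move between the partners?

A: The substrate has given up charge at the saddle point, and the fluorobenzyl bromide has taken up charge at the transition state.

B: And the lengths, beginning with the bond to bromine?

A: The fluorobenzyl bromide shows C3-Br7 at 1.97 Å in the path's first minimum, and next comes a C3-Br7 distance of 2.54 Å in the transition structure. The guess of 2.33 Å for C3-Br7 is 0.21 Å shorter than the calculated value.

B: And O4-C3?

A: The ether product carries O4-C3 of length 1.47 Å at the path's end, and next to it stands an O4-C3 distance of 2.02 Å at the saddle. The guess of 2.02 Å for O4-C3 is exactly the calculated value. The potential approximates ωB97M-V in def2-TZVPD.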